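What does the barrier of this step come to in two kinds of calculation, where does it stand among its class, and what do I allow for on a next step?

Look at the groups around the reacting atoms in the drawing: `C=CC[N+:4](=[CH2:3])[O-:2].C1CC1[CH:9]=[CH2:6]>>C=CC[N:4]1[CH2:3][CH2:6][C@H:9](C2CC2)[O:2]1`. The step drawn here, read from left to right, is a 1,3-dipolar cycloaddition of a nitrone to an alkene.

Take the nitrone. N4 carries the formal positive charge and three groups: an allyl group, O2 and C3. O2 is bonded to N4 alone and carries the formal negative charge. C3 is a methylene end, joined to N4 by a double bond. The allyl group hangs on N4 by its own methylene, and its carbon-carbon double bond lies outside the bonds that change.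

The alkene is a vinyl group on a cyclopropane ring. C6 is its methylene end, with two hydrogens. C9 bears one hydrogen and the three-membered ring, which stands directly on the reacting carbon and keeps all its bonds as drawn.

Now pair the ends. Two bonds form: C3-C6, between the two methylene ends, and O2-C9, between the oxygen and the carbon that bears the cyclopropyl group. C3-N4 drops to a single bond, and C6-C9 drops to a single bond. At the saddle point the reacting atoms form a ring of five atoms, and the transition state is exo.

The product holds a new five-membered ring, running N4, C3, C6, C9, O2 and back to N4. N4 and O2 are now neutral, and C3 and C6 are adjacent methylene groups. C9 bears O2, the cyclopropyl group and a hydrogen, and is a stereocentre with one configuration drawn.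

Counted from the separated molecules: electronic energies, gas phase, geometries from B3LYP-D3(BJ)/def2-SVP throughout. At B3LYP-D3(BJ)/def2-SVP this step's barrier is 6.4 kcal/mol, at B3LYP-D3(BJ)/def2-TZVP 10.9 kcal/mol: a move by +4.5 kcal/mol. Among the 299 steps of its class computed alike the median move is +5.5 kcal/mol; between +4.3 kcal/mol and +6.6 kcal/mol lie eight of ten: this step lies inside that span. A next step of this class computed alike: its barrier at B3LYP-D3(BJ)/def2-SVP plus the class's median, give or take 1.2 kcal/mol, is what to expect at B3LYP-D3(BJ)/def2-TZVP: it held in eight of ten or more of these steps. For this step too the sum came within the allowance: 11.9 kcal/mol, 1.0 kcal/mol from its barrier at B3LYP-D3(BJ)/def2-TZVP.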